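In `[H]/[N:3]=[CH:8]/C(=C)[C:9](C)([OH:2])[CH:4]=C>>C=C([CH:8]([NH2:3])[CH:4]=C)[C:9](C)=[O:2]` the bonds to be made are C8-C4 and N3-H2, and the bonds to be broken are C9-C4 and O2-H2. The bonds that change in this step: a carbon-carbon bond forms, a hydrogen-nitrogen bond forms, a carbon-carbon bond breaks, a hydrogen-oxygen bond breaks, a carbon-oxygen single bond becomes a double bond and a carbon-nitrogen double bond becomes a single bond; the members of its class, steps that start from one molecule, drawn from a public data set and recomputed here, share this pattern. The sorting looks at the changing bonds and at which of them share an atom, at nothing beyond in the molecule; the members hold up to 10 non-hydrogen atoms.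

The starting molecule is a tertiary alcohol that also carries an imine. C9 is the alcohol carbon. It bears the hydroxyl group made up of O2 and H2, a methyl group, the vinyl group that begins at C4, and an unlabelled alkene carbon with a terminal methylene. That unlabelled carbon is also bonded to C8, so C8 and C9 stand one carbon apart. C8 is the imine carbon, with one hydrogen of its own and a double bond to N3, and N3 bears a single hydrogen. C4 bears one hydrogen and is double-bonded to the end carbon of the vinyl group.

The vinyl group changes its carbon, from C9 to C8, and H2 passes from O2 to N3. C9-O2 rises to a double bond, and C8-N3 drops to a single bond. At the saddle point the reacting atoms C8, C4, C9, O2, H2 and N3 form a ring of six atoms. In the product `C=[CH:4][CH:8]([NH2:3])C(=C)[C:9](C)=[O:2]`, C9 is a ketone carbon, and C8 bears the vinyl group and an amino group with H2 as its second hydrogen.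

Both barriers count from the minimum at the reactant end of the path, at B3LYP-D3(BJ)/def2-SVP, with geometries and harmonic frequencies of that level, as an ideal gas at 298.15 K and 1 atm; in this class one molecule passes through the saddle point. Three terms lead from the electronic barrier to the free energy of activation: zero-point energy, thermal enthalpy, and minus the temperature times the entropy, each as a change. A correction of -3.5 kcal/mol leads from this step's barrier of 55.9 kcal/mol in electronic energy to 52.4 kcal/mol in free energy. Among 30 steps of this class the correction runs from -4.2 kcal/mol to -1.8 kcal/mol in four cases of five, with -2.8 kcal/mol as its median; the step told here lies inside that range. The rule to carry over: electronic barrier less 2.8 kcal/mol gives the barrier in free energy, within 1.4 kcal/mol for at least four in five counted steps. Here: 53.1 kcal/mol with the median correction, 52.4 kcal/mol by the calculation: 0.7 kcal/mol apart, inside the margin. With the geometries unchanged, a better level, ωB97M-V/def2-TZVP, gives this step an electronic barrier of 63.3 kcal/mol.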